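Notes on one step. Start at the reactant end of the path, with every bond still as drawn in the open-chain molecule: `C[C:4](=[CH2:6])[C:2](c1ccc([N+](=O)[O-])cc1)=[N+:8]=[N-:7]>>C[C:4]1=[C:2](c2ccc([N+](=O)[O-])cc2)[N:8]=[N:7][CH2:6]1`. As drawn, from left to right, this step is a 1,5-electrocyclisation of a vinyldiazo compound to a 3H-pyrazole.

Go along the reactant atom by atom. C6 is the methylene end of the chain: it carries two hydrogens, and its one bond to a heavy atom is the double bond to C4. C4 carries a methyl group and is singly bonded to C2. C2 is the diazo carbon. Besides C4 it bears a phenyl ring with a nitro group para to the point of attachment, and it is doubly bonded to N8. N8 carries the formal plus charge and is doubly bonded to N7, the terminal nitrogen, which carries the formal minus charge. Read along the backbone, the reacting atoms run C6, C4, C2, N8, N7: five atoms in an open chain, with C6 and N7 at its two ends and no bond between them.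

In the product those two ends are joined. C6-N7 forms, and it is the one new bond of the step, so the chain closes to a five-membered ring of C2, C4, C6, N7 and N8. No bond breaks: every pair of atoms bonded in the reactant is still bonded in the product. What changes elsewhere is how the double bonds are drawn along the ring. C6-C4 drops to a single bond, and C6 becomes a ring methylene with its two hydrogens, bonded to C4 and N7. C4-C2 rises to a double bond, the one carbon-carbon double bond of the ring. The carbon-nitrogen bond at C2 is drawn double in the reactant and single in the product. N8-N7 is drawn double on both sides. The formal charges on N8 and N7 are gone in the product drawing, and those of the nitro group stay. No hydrogen moves. The methyl-bearing carbon now stands in the ring between the methylene and the aryl-bearing carbon, and the aryl-bearing carbon stands between C4 and N8.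

At the saddle point, how far along has C6-N7 come?

A bond's progress is the share made of its change in Wiberg bond order from end to end of the path; the energies, electronic, in the gas phase, at B3LYP-D3(BJ)/def2-SVP, count from the minimum at the reactant end of the path. The step has a barrier of 23.0 kcal/mol and a reaction energy of -11.1 kcal/mol. The saddle point has C6-N7 at 2.20 Å (bond order 0.42). 39%: so far the forming bond has come at the saddle point; over 81 steps of the class, computed alike, the median is 41%, and the middle eight tenths run from 38% to 43%: this step lies at the lower edge of that span, within a point of its end. Halved at the median of their reaction energies, -4.2 kcal/mol, these steps show a median of 39% at the saddle points of the half with the lower reaction energies and of 42% in the other half: in this class the bonds have come less far at the saddle points of the steps with the lower reaction energies; this step is of the half with the lower reaction energies. Beside two other classes computed alike, from the most downhill on, each with its median reaction energy and the median of how far the bonds have come at its saddle points: a 1,3-dipolar cycloaddition of a nitrone to an alkyne, 258 steps: -43.2 kcal/mol, 31%; a gas-phase four-centre addition of a single alcohol molecule across the carbonyl group of a ketene, 30 steps: -10.6 kcal/mol, 49%; this step's class, 81 steps: -4.2 kcal/mol, 41%. Eight of ten or more of the steps of this step's class keep within 3 points of its median; allow for as much on a next step of the class; less far the lower that next step's reaction energy. At the more reliable ωB97M-V/def2-TZVP the median reaction energy for this step's class would be about -11 kcal/mol in place of -4.2 kcal/mol.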